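`c1ccc([N+:5](=[CH2:1])[O-:8])cc1.CS[C:3]#[CH:4]`

What does exchanging the ethyl group on C3 of a terminal alkyne for a methylthio group do to the ring closure of that alkyne with `[CH2:1]=[N+:5]([O-:8])c1ccccc1`?

Common to both reactions is this partner, with C1 as its methylene end, a phenyl ring on N5, and O8 bonded to N5. Also common is the alkyne end, C4, which carries a hydrogen and is joined to C3 by a triple bond. The methylthio member is drawn as `c1ccc([N+:5](=[CH2:1])[O-:8])cc1.CS[C:3]#[CH:4]>>CS[C:3]1=[CH:4][CH2:1][N:5](c2ccccc2)[O:8]1`, and the ethyl member as `c1ccc([N+:5](=[CH2:1])[O-:8])cc1.CC[C:3]#[CH:4]>>CC[C:3]1=[CH:4][CH2:1][N:5](c2ccccc2)[O:8]1`. In each, two bonds form, C1-C4 and O8-C3, and a five-membered ring closes.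

The change sits directly on C3, an atom that gains a bond: C3 carries the sulfur of the methylthio group in one member and the methylene carbon of the ethyl group in the other. Three questions are open. How high is each barrier? How far have the new bonds come at each transition state? What charge does C3 carry there?

The setting, unless another is named: electronic energy, ωB97M-V/def2-TZVP//B3LYP-D3(BJ)/def2-SVP, the gas phase, with a barrier measured from the separated molecules. By bond order is meant the Wiberg bond order in the IAO basis, by charge the IAO charge, at B3LYP-D3(BJ)/def2-SVP.

Take the barrier to begin with: from the ethyl member to the methylthio member the barrier in electronic energy above the separated molecules at ωB97M-V/def2-TZVP//B3LYP-D3(BJ)/def2-SVP in the gas phase goes down by 1.2 kcal/mol, from 9.8 kcal/mol to 8.6 kcal/mol.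

Now the two transition states. O8-C3 is the new bond at the carbon that bears the varied group, and C1-C4 is the new bond at the other alkyne carbon. In the calculation, the transition state is early in both members. Comparing the reacting atoms and new bonds across the pair, the two members are about the same in the share of its change in bond order that C1-C4 has made, the share of its change in bond order that O8-C3 has made, the charge on C1, the charge on O8 and the charge on C4, all at the transition state.

C3 itself remains, the atom where the two structures differ. What charge does it carry at the saddle point? The charge on C3 at the transition state of the methylthio member, -0.17 e, is more negative than that at the transition state of the ethyl member, 0.03 e.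

Where does the step end? Each product holds the five-membered ring, closed through C1-C4 and O8-C3. C1-N5 drops to a single bond, and C3 and C4 stay linked by the double bond of the ring, with the varied group still on C3. For the two products, the reaction energy in electronic energy between the separate, relaxed molecules of the two sides at ωB97M-V/def2-TZVP//B3LYP-D3(BJ)/def2-SVP in the gas phase for the ethyl member, -54.9 kcal/mol, and that for the methylthio member, -54.7 kcal/mol, are about the same.

Finally, the method of the geometries has its own pair of barriers, and the barrier in electronic energy above the separated molecules at B3LYP-D3(BJ)/def2-SVP in the gas phase for the methylthio member, 2.7 kcal/mol, is lower than that for the ethyl member, 4.8 kcal/mol.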